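Note to self, starting from the drawing: `C[C:6](=[O:7])[SiH2:8]c1ccc([N+](=O)[O-])cc1>>C[C:6][O:7][SiH2:8]c1ccc([N+](=O)[O-])cc1`. The step drawn here, read from left to right, is a 1,2-shift of silicon from carbon to oxygen in an acylsilane.

The reactant is an acylsilane with an acetyl group on Si8: C6 is the carbonyl carbon, O7 the carbonyl oxygen, and a methyl group is the third substituent on C6. Si8 carries two hydrogens and a benzene ring as well as C6, and the ring has a nitro group para to silicon, drawn with a positive nitrogen and one negative oxygen. Reading across the arrow, Si8-O7 forms and Si8-C6 breaks. C6-O7 drops to a single bond. O7 has one neighbour on the left and two on the right, C6 and Si8, which makes it the bridge between carbon and silicon in the product. C6 ends up with just two bonds, one to the methyl carbon and one to O7, and no hydrogen on it: the product is a carbene as drawn, with a silyl-substituted oxygen on the carbene carbon. Si8 has four neighbours on the right, with O7 in the place of C6.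

The level is B3LYP-D3(BJ)/def2-SVP throughout, and the kind of energy is electronic; no structure was relaxed in a solvent model: each such model acts on the gas-phase geometries as they are; every barrier is taken from the reactant at its lowest located minimum. This step's barrier stands at 34.8 kcal/mol in the gas phase and at 35.5 kcal/mol in a conductor-like polarizable continuum model of toluene, a shift of +0.7 kcal/mol with the change of medium. Across the 105 steps counted in this class, the median of the shifts is +0.5 kcal/mol, and +0.1 kcal/mol to +0.9 kcal/mol is the span of eight in ten; this step belongs to those counted and lies within that span. If a further step of this class is in question, to get the barrier in the conductor-like model of toluene, add 0.5 kcal/mol to the one in the gas phase; the margin that goes with the estimate is 0.4 kcal/mol (so far does the span reach from its median); that margin is on the change of medium alone; with 0.4 kcal/mol of margin on 0.5 kcal/mol, eight cases of ten share the sign of the shift, while its size runs from +0.1 kcal/mol to +0.9 kcal/mol. Worked through for this step, 34.8 kcal/mol plus 0.5 kcal/mol equals 35.3 kcal/mol, beside 35.5 kcal/mol computed in the conductor-like model of toluene, a distance of 0.2 kcal/mol, inside the margin; the barrier in the gas phase, left as it is, lies 0.7 kcal/mol from the value computed in the conductor-like model of toluene. B3LYP-D3(BJ)/def2-SVP puts this step's gas-phase barrier too high: on the same geometries ωB97M-V/def2-TZVP gives 26.9 kcal/mol.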